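On seeing the structures, the forecaster thought straight away of the two fluorines on the carbene carbon. The step as drawn is `[F:4][C:8][F:7].CC[C:2]#[C:3]CC(C)C>>CC[C:2]1=[C:3](CC(C)C)[C@:8]1([F:4])[F:7]`. As drawn, from left to right, this step is an addition of a singlet carbene to an alkyne (a cyclopropene forms). Partner A is `[F:4][C:8][F:7]`, which bears F4, F7 and C8, and partner B is `CC[C:2]#[C:3]CC(C)C`, which bears C2 and C3. Two bonds must form, C8-C2 and C8-C3, and C2-C3 drops to a double bond. The product holds a three-membered ring, with both fluorines on the one ring carbon that carries no double bond.

The forecaster pictured the empty p orbital of C8 taking electrons from the filled pi system of partner B. It pictured the lone pair of C8 passing electrons back into the pi antibonding orbital. The forecaster reasoned that the fluorines would push their own lone pairs into that empty p orbital. It concluded that this would leave partner A a much tamer carbene than one without fluorine, and that a tamer carbene should face a taller barrier. The forecaster judged a triple bond a poorer target than a double bond, since its pi electrons should be held more tightly. It concluded that both effects would push the barrier up.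

Then there are the two ends of the triple bond. C2 carries an ethyl group and C3 an isobutyl group. The forecaster thought the two groups should differ little in how they push electrons, but it expected the isobutyl group to take up more room near the reacting carbon. The carbene should therefore lean toward C2, and the forecaster expected C8-C2 to be the shorter bond at the transition state and C8-C3 the longer. The forecaster reasoned that a strongly exothermic step should reach its top early, with both forming bonds still long next to those of the product.

That leaves three things to check: the barrier, the two lengths, and where the top of the climb sits along the path. Now the calculation, starting with the energies. Energies are given in electronic energy at ωB97M-V/def2-TZVP//B3LYP-D3(BJ)/def2-SVP in the gas phase, unless something else is named, and a barrier is counted from the complex of the two partners. How high is the climb? The barrier in electronic energy above the complex of the two partners in the gas phase, always with the saddle point and the minima on both sides as optimised at B3LYP-D3(BJ)/def2-SVP, comes to 5.7 kcal/mol at B3LYP-D3(BJ)/def2-SVP, 7.6 kcal/mol at M06-2X/6-311+G(d,p), 8.4 kcal/mol at M06-2X/6-31G(d), 8.9 kcal/mol at ωB97X-D/def2-SVP and 10.0 kcal/mol at ωB97M-V/def2-TZVP. The blind forecast of 14.0 kcal/mol for the barrier in electronic energy above the complex of the two partners at ωB97M-V/def2-TZVP//B3LYP-D3(BJ)/def2-SVP in the gas phase was 4.0 kcal/mol too high.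

Anyone choosing a solvent will ask next what the medium does to that climb. Going from the gas phase to the SMD (solvation model based on density) continuum model of acetonitrile at B3LYP-D3(BJ)/def2-SVP, in electronic energy, moves the barrier, counted from the complex of the two partners, by 0.8 kcal/mol, which counts as about the same. Toluene comes next. Going from the gas phase to the SMD (solvation model based on density) continuum model of toluene at B3LYP-D3(BJ)/def2-SVP, in electronic energy, moves the barrier, counted from the complex of the two partners, by 0.9 kcal/mol, which counts as about the same. The ring lies at the end of the path, and the whole step comes to a reaction energy of -47.8 kcal/mol in electronic energy between the minima at the two ends of the path at ωB97M-V/def2-TZVP//B3LYP-D3(BJ)/def2-SVP in the gas phase. Along the path the bonds change in one stage.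

What does the top of the climb look like? Start with the bond to the carbon bearing the ethyl group. The optimised structure has C8-C2 at 2.45 Å at the transition state. The forecast of 2.25 Å for C8-C2 was 0.20 Å too short. Now the bond to the carbon bearing the isobutyl group. Here the saddle point has C8-C3 at 1.97 Å. The forecast of 2.50 Å for C8-C3 was 0.53 Å too long. In the finished ring the two stand at C8-C2 at 1.45 Å at the product end of the path and C8-C3 at 1.45 Å.

Next, which way do the electrons run between the two molecules? Partner A offers the LUMO of partner A at -2.4 eV at B3LYP-D3(BJ)/def2-SVP, and partner B offers the HOMO of partner B at -6.7 eV at B3LYP-D3(BJ)/def2-SVP. The opposite pairing uses the HOMO of partner A at -8.2 eV at B3LYP-D3(BJ)/def2-SVP and the LUMO of partner B at 1.1 eV at B3LYP-D3(BJ)/def2-SVP. The gap from the HOMO of partner A to the LUMO of partner B at B3LYP-D3(BJ)/def2-SVP, 9.3 eV, is larger than the gap from the HOMO of partner B to the LUMO of partner A at B3LYP-D3(BJ)/def2-SVP, 4.4 eV. The bond orders are of Wiberg's kind, in the IAO basis and the charges are IAO charges, at B3LYP-D3(BJ)/def2-SVP. Partner A has taken up 0.18 e of charge at the transition state, and partner B has given up 0.18 e of charge at the transition state. At the carbene carbon the count goes from 0.35 e on C8 at the reactant end of the path to 0.30 e on C8 at the transition state.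

How far have the bonds come by the top? The new bonds show a C8-C2 bond order of 0.32 and a C8-C3 bond order of 0.40. The old triple bond shows a C2-C3 bond order of 2.39. The bonds to fluorine show an F4-C8 bond order of 1.03 and a C8-F7 bond order of 1.03. Counted as progress, C8-C2 has made 29% of its change in bond order, and C8-C3 has made 38% of its change in bond order. On average the two forming bonds stand at 34% of their change in bond order. The blind forecast that the transition state would be early holds: the transition state is early.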